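Student: How do I think through formaldehyde inserting into the bond between nitrogen and the formyl carbon, from the drawings alone?

Tutor: Read the groups off the structures. In `C=N[N:6](C)[CH:3]=O`, N6 carries three things: a methyl group, the nitrogen of a methylene imine unit, and the formyl carbon C3, which has its own carbonyl oxygen and one hydrogen. The partner `[O:2]=[CH2:9]` is just C9 with two hydrogens, double-bonded to O2. Now set the product `C=N[N:6](C)[CH2:9][O:2][CH:3]=O` beside them. There N6 is bonded to C9, C9 to O2, and O2 to C3, so the formyl group has become a formate ester. Two bonds form, C9-N6 and C3-O2. One bond, N6-C3, breaks. The double bond C9-O2 drops to a single bond. The four reacting atoms close a ring of four atoms at the saddle point. What remains open: how long are the three bonds there, which of the two new bonds has come further, and how high is the climb?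

The saddle point and the energies are the RGD1 data set's: electronic energies at B3LYP-D3/TZVP in the gas phase, each side as the set optimised it, each molecule on its own. The set assigned the saddle point to this reaction with a trained classifier and reports no path followed from it at a DFT level. Bond orders (Wiberg, IAO basis) and IAO charges are ours, at B3LYP-D3(BJ)/def2-SVP on the set's geometries.

The optimised saddle point has C9-N6 at 1.67 Å and C3-O2 at 2.08 Å and N6-C3 at 1.62 Å at the transition state. On the two new bonds, at the transition state, C3-O2 is less advanced than C9-N6. In shares of change, C9-N6 has made 65% of its change in bond order at the transition state, and C3-O2 has made 22% of its change in bond order. For the breaking bond, N6-C3 has made 39% of its change in bond order. Where does that place the saddle point between the two sides? By the computed bond orders, this is a central transition state.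

Now the energies. The calculation finds a 35.6 kcal/mol barrier above the separate reactants. Comparing the two sides yields a reaction energy of -13.5 kcal/mol. The way back has a reverse barrier of 49.1 kcal/mol above the product. A second calculation, at the more reliable ωB97M-V/def2-TZVP//B3LYP-D3(BJ)/def2-SVP and with each molecule at its lowest located minimum, gives this step a forward barrier of 27.9 kcal/mol.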